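`CCc1ccc[n:2][c:1]1[N:4]=[N+:8]=[N-:9]>>CCc1ccc[n:2]2[c:1]1[n:4][n:8][n:9]2`

`CC(C)(C)c1ccc[n:2][c:1]1[N:4]=[N+:8]=[N-:9]>>CC(C)(C)c1ccc[n:2]2[c:1]1[n:4][n:8][n:9]2`

The two reactions drawn here belong to one class: read from left to right, each is an azide-tetrazole ring closure.

The single change between the two structures is one group on the pyridine ring: an ethyl group in the ethyl member, a tert-butyl group in the tert-butyl member. Everything else is drawn alike. Each starting molecule is a pyridine with ring nitrogen N2 and, on the neighbouring ring carbon C1, an azide chain of three nitrogens: N4, N8 and N9. N4 is bonded to C1, N8 stands in the middle with a formal plus charge, and N9 is the end atom with a formal minus charge. In both members one bond forms, N2-N9, and none breaks as drawn. That new bond closes a five-membered ring of C1, N2, N4, N8 and N9. In the same step C1-N4 gains double-bond character, and N4-N8 and N8-N9 drop from the double bonds of the azide to ring bonds. The changed group sits on neither N2 nor any atom of the chain: it stands on the ring carbon bonded to C1, next to the carbon that carries the azide. Each product is a tetrazole ring, four nitrogens and one carbon, fused to the six-membered pyridine ring through C1 and N2, with no formal charges drawn and the ethyl or tert-butyl group still on its ring carbon.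

All barriers here are electronic energies in the gas phase; both levels use one set of geometries, optimised at B3LYP-D3(BJ)/def2-SVP; both members' barriers are counted from the reactant at its lowest located minimum; which barrier is the lower is said only for gaps over 1.0 kcal/mol. For the ethyl member the barrier at M06-2X/def2-TZVP is 22.7 kcal/mol, for the tert-butyl member it is 21.6 kcal/mol: the two lie 1.1 kcal/mol apart, and the tert-butyl member has the lower barrier. At ωB97M-V/def2-TZVP, the ethyl member has a barrier of 19.3 kcal/mol and the tert-butyl member one of 18.3 kcal/mol; with 1.0 kcal/mol between the two, the barriers are too close to call. With the change of level the ethyl member's barrier moves by -3.4 kcal/mol and the tert-butyl member's by -3.3 kcal/mol; the gap between the two, counted as the tert-butyl member's barrier less the ethyl member's, changes from -1.1 kcal/mol to -1.0 kcal/mol, by 0.1 kcal/mol. Among 424 counted pairs that 368 reactions of the class form, barriers move by 3.5 kcal/mol in the median, gaps by 0.1 kcal/mol, each taken without its sign; in eight of ten pairs the gap moves by 0.1 kcal/mol at most; the order that is called at M06-2X/def2-TZVP, in 58 pairs, stands at ωB97M-V/def2-TZVP in 51, is turned round in none and is too close to call in 7; this pair is one of those counted. If a further pair of this class is in question, the gap at ωB97M-V/def2-TZVP is estimated as the gap at M06-2X/def2-TZVP, plus or minus 0.1 kcal/mol in eight cases of ten; the barriers themselves move at least twice as far: 3.5 kcal/mol in the median against 0.1 kcal/mol; none of these numbers says how accurate either level is. Here the gap moves by 0.1 kcal/mol, which is within the allowance of 0.1 kcal/mol; the order of the two is called at M06-2X/def2-TZVP and too close to call at ωB97M-V/def2-TZVP.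

How often such an estimate holds was counted on some computed cases of the class; for further cases it may hold less often.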